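Which bonds change in `Cl[C:9](=[CH2:1])[CH:8]=[O:7].CCO[CH:5]=[CH2:3]>>CCO[C@@H:5]1[O:7][CH:8]=[C:9](Cl)[CH2:1][CH2:3]1`, and how high is the barrier of this step?

Two bonds have to be made, C1-C3 and O7-C5, and no bond has to break entirely: what is given up is the second bond of each of three double bonds. Take the partners in turn. In `Cl[C:9](=[CH2:1])[CH:8]=[O:7]` a chain runs O7, C8, C9, C1, with a double bond at each of its two ends and a single bond in the middle. In `CCO[CH:5]=[CH2:3]` the double bond joins C3, a methylene end, to C5, the carbon that bears the ethoxy group. The two ends of the chain are O7 and C1, and these are the atoms that reach out to the other partner. C1-C3 forms between the two methylene ends, giving a new carbon-carbon bond. O7-C5 forms between the carbonyl oxygen and the ethoxy-bearing carbon, giving a new carbon-oxygen bond.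

The bonds of the chain then change their order. C1-C9 drops to a single bond, C8-O7 drops to a single bond, and C3-C5 drops to a single bond as well. C9-C8 rises to a double bond, so the one double bond of the product lies between C8 and C9. The product is `CCO[C@@H:5]1[O:7][CH:8]=[C:9](Cl)[CH2:1][CH2:3]1`, with a ring of six atoms as drawn: O7, C8, C9, C1, C3 and C5. In it C1 and C3 are two adjacent methylene groups, C5 carries two oxygens, and C5 is the one stereocentre. All of this happens in a single step, through one saddle point. There the reacting atoms form a ring of six atoms, and the approach is exo.

Each number in a solvent rests on single points at the gas-phase geometries, in electronic energy at B3LYP-D3(BJ)/def2-SVP, and is set against the gas phase; the barrier is counted from the complex of the two partners; up to 0.5 kcal/mol counts as about the same. The calculation gives this step a barrier of 13.7 kcal/mol in the gas phase. Acetonitrile lowers the barrier by 1.8 kcal/mol in the conductor-like model and lowers it by 2.4 kcal/mol in SMD. C5 keeps its ethoxy group from reactant to product. Toluene lowers the barrier by 0.9 kcal/mol in the conductor-like model and lowers it by 1.6 kcal/mol in SMD. C9 keeps its chlorine from reactant to product. Acetonitrile leaves the barrier 0.9 kcal/mol below where toluene leaves it, both in the conductor-like model. By charge is meant the IAO charge. The labelled atoms are, as drawn, C1, C3, C5, O7, C8 and C9: C1-C3 and O7-C5 form at them, C1-C9, C8-O7 and C3-C5 drop to single bonds, and C9-C8 rises to a double bond. Signs aside, the labelled atoms bear about as much charge at the transition state as at the reactant end of the path. Take 100 steps computed alike whose labelled atoms bear about as much charge, signs aside, at the transition state: acetonitrile in the conductor-like model lowers the barrier in 48 of them, leaves it about the same in 35 and raises it in 17; this step is among the 48 with the lower barrier; in SMD acetonitrile lowers this step's barrier.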